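Picture what the forecaster had in front of it, and what it lacked. It had the drawn structures, the list of bonds that change, the method and the medium. It had no energy, no distance and no bond order. You can put yourself in the same seat with the reaction as drawn: `C[C@@H]1[O:6][C:2](=O)[NH:4][CH2:3]1>>C[C@@H]1[O:6][CH2:3]1.O=[C:2]=[NH:4]`.

What do the drawings alone tell you? The reactant `C[C@H]1[CH2:3][NH:4][C:2](=O)[O:6]1` is a five-membered ring that holds O6, C2, N4 and C3, with a carbonyl oxygen on C2 and a methyl group on the ring carbon next to O6. On the product side stand a three-membered ring, `C[C@H]1[CH2:3][O:6]1`, and `[NH:4]=[C:2]=O`. Between the two pictures C3-O6 forms, C3-N4 breaks and C2-O6 breaks. The four reacting atoms make a ring of four at the saddle point.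

Now the forecast. The forecaster reasoned that a comfortable carbamate ring would be traded for a three-membered ether and a cumulated system. It expected the step to cost a good deal of energy for that reason. From that cost the forecaster concluded that the transition state should be late, with both breaking bonds well stretched. The forecaster thought that C2-O6 would loosen readily, since the carbonyl group would pull electron density toward itself. It mistakenly pictured N4 being pushed off C3 by O6 from the back, though the ring allows only front-side attack, and it expected C3-N4 to be stretched to much the same length as C2-O6. For a tight four-centre fragmentation the forecaster expected a large barrier.

Then the calculation, geometry to begin with. In the reactant the calculation gives a C3-N4 distance of 1.45 Å in the reactant as the data set optimised it and a C2-O6 distance of 1.38 Å. The saddle point shows C3-O6 at 1.92 Å and C3-N4 at 2.38 Å and C2-O6 at 1.67 Å at the transition state. On the product side the new bond comes out as a C3-O6 distance of 1.44 Å in the products as the data set optimised them together.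

How far has each bond come? A word on the yardstick: bond orders are Wiberg bond orders in the IAO basis and charges are IAO charges, at B3LYP-D3(BJ)/def2-SVP on the data set's geometries. By that yardstick, C3-N4 has made 76% of its change in bond order at the transition state, and C2-O6 has made 45% of its change in bond order. For the forming bond, C3-O6 has made 52% of its change in bond order. Setting the two breaking bonds side by side, the bond order of C3-N4 at the transition state, 0.25, is smaller than that of C2-O6, 0.56. Over the whole set, the three forming and breaking bonds have made 58% of their change in bond order on average at the transition state. And where does the charge sit? The calculation gives a charge of -0.37 e on N4 in the reactant as the data set optimised it and then a charge of -0.59 e on N4 at the transition state.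

Now you need energies, and a convention for them: unless something else is named, an energy here is an enthalpy at B97-D3/def2-mSVP in the gas phase, and a barrier is counted from the reactant as the data set optimised it. The energies at B97-D3/def2-mSVP are those of the data set of Grambow, Pattanaik and Green; the set checked that the motion of the imaginary mode fits the bonds that change and reports no path followed down from the saddle point; bond orders, charges and any energy named at B3LYP-D3(BJ)/def2-SVP are ours, on the data set's geometries. How high is the saddle point? The calculation gives a barrier of 85.8 kcal/mol in enthalpy at B97-D3/def2-mSVP in the gas phase (above the reactant as the data set optimised it). Between the two sides it gives a reaction energy of 37.5 kcal/mol in enthalpy at B97-D3/def2-mSVP in the gas phase (between the two sides as the data set optimised them). For the way back it gives a reverse barrier of 48.3 kcal/mol in enthalpy at B97-D3/def2-mSVP in the gas phase (above the products as the data set optimised them together, as one complex).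

That leaves the verdicts, guess by guess. On the bond to nitrogen: the blind forecast of 2.05 Å for C3-N4 at the transition state came out 0.33 Å too short. On the bond from the carbonyl carbon to the ring oxygen: the forecast of 1.95 Å for C2-O6 came out 0.28 Å too long. On the look of the saddle point: the blind forecast that the transition state would be late does not hold: this is a central transition state. On the height: the blind forecast of 65.0 kcal/mol for the barrier in enthalpy at B97-D3/def2-mSVP in the gas phase (above the reactant as the data set optimised it) came out 20.8 kcal/mol too low.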